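`c1ccc([CH:1]=[N+:2]=[N-:8])cc1.CS[C:4]#[C:9]C`

One group separates the two reactions: the substituent on C1, a phenyl ring in `[N-]=[N+]=Cc1ccccc1` and a methoxycarbonyl group in `COC(=O)C=[N+]=[N-]`. The partner `C[C:9]#[C:4]SC` is common to both, with a methylthio group on C4 and a methyl group on C9. Drawn with labels, the phenyl member is `c1ccc([CH:1]=[N+:2]=[N-:8])cc1.CS[C:4]#[C:9]C>>CS[C:4]1=[C:9](C)[C@H:1](c2ccccc2)[N:2]=[N:8]1` and the methoxycarbonyl member is `COC(=O)[CH:1]=[N+:2]=[N-:8].CS[C:4]#[C:9]C>>COC(=O)[C@@H:1]1[N:2]=[N:8][C:4](SC)=[C:9]1C`. C1-C9 forms, N8-C4 forms, and a ring closes that is made up of C1, N2, N8, C4 and C9. The varied group stands directly on an atom that gains a bond, at one end of the chain C1, N2, N8.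

What does the exchange of this group do to the barrier? What does it do to the new bond at C1, and to the new bond at the other end of the chain? Where does each step end?

Unless something else is named, barriers are counted from the separated molecules and given in electronic energy, in the gas phase, at ωB97M-V/def2-TZVP//B3LYP-D3(BJ)/def2-SVP. In the calculation, from the phenyl member to the methoxycarbonyl member the barrier in electronic energy above the separated molecules at ωB97M-V/def2-TZVP//B3LYP-D3(BJ)/def2-SVP in the gas phase goes up by 3.3 kcal/mol, from 15.7 kcal/mol to 19.0 kcal/mol.

At each transition state the reacting atoms form a ring of five atoms, and in the methoxycarbonyl member the carbonyl group on C1 is s-trans. The varied group stands on C1. The bond to look at is C1-C9, and then N8-C4 at the other end of the chain. The optimised structure of the phenyl member has lengths of 2.23 Å for C1-C9 and 2.32 Å for N8-C4 at the transition state of the phenyl member. The methoxycarbonyl member has lengths of 2.22 Å for C1-C9 and 2.28 Å for N8-C4 at the transition state of the methoxycarbonyl member. For the question of how far each new bond has come, the bond orders are of Wiberg's kind, in the IAO basis, at B3LYP-D3(BJ)/def2-SVP. The two members are about the same in the C1-C9 distance, the share of its change in bond order that C1-C9 has made and the share of its change in bond order that N8-C4 has made, all at the transition state. For the bond at N8, N8-C4 at the transition state of the phenyl member, 2.32 Å, is longer than that bond at the transition state of the methoxycarbonyl member, 2.28 Å. As for the position along the path, the transition state is early in both members.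

Each step ends in a ring, `CS[C:4]1=[C:9](C)[C@H:1](c2ccccc2)[N:2]=[N:8]1` for the phenyl member and `COC(=O)[C@@H:1]1[N:2]=[N:8][C:4](SC)=[C:9]1C` for the methoxycarbonyl member, and in both drawings a double bond joins N2 and N8 and another joins C4 and C9. Between the two ends of the step, the reaction energy in electronic energy between the separate, relaxed molecules of the two sides at ωB97M-V/def2-TZVP//B3LYP-D3(BJ)/def2-SVP in the gas phase for the phenyl member, -53.2 kcal/mol, is lower than that for the methoxycarbonyl member, -48.1 kcal/mol. With the energies taken from the geometry optimisation itself, the barrier in electronic energy above the separated molecules at B3LYP-D3(BJ)/def2-SVP in the gas phase for the methoxycarbonyl member, 15.0 kcal/mol, is higher than that for the phenyl member, 12.5 kcal/mol.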